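Two bonds are at stake in `COC(=O)CC[S:1]C.C1CC1[CH2:8][Br:2]>>COC(=O)CC[S@+:1](C)[CH2:8]C1CC1.[Br-:2]`: S1-C8 forms and C8-Br2 breaks. The step drawn here, read from left to right, is a bimolecular alkylation of a sulfide by an alkyl halide to a sulfonium salt. The sulfur S1 carries a methyl group and a chain that ends in a methyl ester. C8 is a methylene carbon, joined to Br2 on one side and to a carbon ring on the other. That ring has three members. Two uncharged molecules stand on the left. On the right, S1 bears a positive formal charge, and Br2 stands alone as an anion with a negative formal charge.

What has to be known before anyone speaks of the barrier of this step? One saddle point can carry several numbers, so each of them needs its terms. From which starting point is the climb counted? Which level of theory supplies the energy? Which medium surrounds the molecules? These terms come ahead of any energy. The level is ωB97M-V/def2-TZVP//B3LYP-D3(BJ)/ma-def2-SVP (with p functions on hydrogen) in a conductor-like polarizable continuum model of acetonitrile and the energies are given in electronic energy, unless something else is named; a barrier is counted from the separated molecules; the geometries were optimised in that medium too.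

On those terms, the step has to cross a barrier in electronic energy above the separated molecules at ωB97M-V/def2-TZVP//B3LYP-D3(BJ)/ma-def2-SVP (with p functions on hydrogen) in a conductor-like polarizable continuum model of acetonitrile that comes to 16.4 kcal/mol. Is that starting point the only one worth asking about? The two partners also lie together as a complex, the minimum at the reactant end of the path, and that minimum is a starting point of its own. The same saddle point then carries a barrier in electronic energy above the complex of the two partners at ωB97M-V/def2-TZVP//B3LYP-D3(BJ)/ma-def2-SVP (with p functions on hydrogen) in a conductor-like polarizable continuum model of acetonitrile that comes to 19.1 kcal/mol. How far apart do the two starting points lie at the level of the geometry itself? Counted from the complex of the two partners the barrier in electronic energy at B3LYP-D3(BJ)/ma-def2-SVP (with p functions on hydrogen) in a conductor-like polarizable continuum model of acetonitrile is 4.1 kcal/mol higher than counted from the separated molecules. The depth of the complex is no sharp number here: in a double-zeta basis close partners borrow each other's basis functions, and that lowers both the complex and the transition state by a few kcal/mol against the separated molecules.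

The next thing to test is the level. What becomes of the number when the geometries stay put and only the energy evaluation changes? Side by side, the barrier in electronic energy above the separated molecules in a conductor-like polarizable continuum model of acetonitrile, always with the saddle point and the minima on both sides as optimised at B3LYP-D3(BJ)/ma-def2-SVP (with p functions on hydrogen), comes to 8.6 kcal/mol at B3LYP-D3(BJ)/ma-def2-SVP (with p functions on hydrogen), 16.6 kcal/mol at M06-2X/def2-TZVP, 14.0 kcal/mol at PBE0-D3(BJ)/def2-TZVP, 16.6 kcal/mol at ωB97X-D/def2-TZVP and 16.4 kcal/mol at ωB97M-V/def2-TZVP.

That leaves the medium. How much of the barrier hangs on it? Three media are on hand. Take the medium of the geometry itself: going from the gas phase to a conductor-like polarizable continuum model of acetonitrile at B3LYP-D3(BJ)/ma-def2-SVP (with p functions on hydrogen), both on the geometries optimised in a conductor-like polarizable continuum model of acetonitrile, in electronic energy, lowers the barrier, counted from the separated molecules, by 10.6 kcal/mol. A second medium gives its own figure: going from the gas phase to a conductor-like polarizable continuum model of dichloromethane at B3LYP-D3(BJ)/ma-def2-SVP (with p functions on hydrogen), both on the geometries optimised in a conductor-like polarizable continuum model of acetonitrile, in electronic energy, lowers the barrier, counted from the separated molecules, by 9.4 kcal/mol. A third completes the set: going from the gas phase to a conductor-like polarizable continuum model of water at B3LYP-D3(BJ)/ma-def2-SVP (with p functions on hydrogen), both on the geometries optimised in a conductor-like polarizable continuum model of acetonitrile, in electronic energy, lowers the barrier, counted from the separated molecules, by 10.9 kcal/mol.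

One question remains: where does the step lead once the saddle point is crossed? The step shows a reaction energy in electronic energy between the minima at the two ends of the path at B3LYP-D3(BJ)/ma-def2-SVP (with p functions on hydrogen) in a conductor-like polarizable continuum model of acetonitrile that comes to -9.1 kcal/mol. The same path shows a reaction energy in electronic energy between the minima at the two ends of the path at ωB97M-V/def2-TZVP//B3LYP-D3(BJ)/ma-def2-SVP (with p functions on hydrogen) in a conductor-like polarizable continuum model of acetonitrile that comes to -9.5 kcal/mol.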